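Note to self, groups at the reacting atoms, read straight off the drawing: `C[CH:5]=[N+:3]=[N-:2].c1ccc(C[C:8]#[CH:9])nc1>>C[C@H:5]1[N:3]=[N:2][CH:9]=[C:8]1Cc1ccccn1`. As drawn, from left to right, this step is a 1,3-dipolar cycloaddition of a diazo compound to an alkyne.

On the left, the diazo compound is diazoethane. Its C5 carries a methyl group and one hydrogen, N3 is the central nitrogen with the formal plus charge, and N2 is the terminal nitrogen with the formal minus charge. The alkyne is a terminal one: C9 carries one hydrogen, and C8 carries a methylene group that links it to a pyridine, at the ring carbon next to the pyridine nitrogen. On the right stands one molecule with a new five-membered ring, made of C5, N3, N2, C9 and C8, and the pyridine arm stays on a ring carbon. Two bonds form: C5-C8 and N2-C9. No bond is gone outright. C5-N3 drops to a single bond, and C8-C9, a triple bond in the alkyne, is a double bond in the product. The formal charges on N3 and N2 are gone as well. C5 now has four different partners, namely methyl, hydrogen, N3 and C8, and the product is drawn with one defined configuration there.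

Electronic energies in the gas phase are used throughout; both levels are run on one set of geometries, from B3LYP-D3(BJ)/def2-SVP; reaction energies are differences between the separate, relaxed molecules of the two sides. For this step the calculation gives a reaction energy of -57.8 kcal/mol at B3LYP-D3(BJ)/def2-SVP and of -59.5 kcal/mol at ωB97M-V/def2-TZVP; that is a shift of -1.7 kcal/mol. Over 479 counted steps of this class, the median shift is -2.4 kcal/mol, with eight of ten between -4.2 kcal/mol and -0.6 kcal/mol; this step, one of those counted, lies inside that span. For a further step of this class, the estimate of the reaction energy at ωB97M-V/def2-TZVP is the value at B3LYP-D3(BJ)/def2-SVP less 2.4 kcal/mol, usually to within 1.8 kcal/mol, that span's farthest reach from its median; what the margin covers is the shift's spread among the counted steps, not the error of either level. Worked on this step, -57.8 kcal/mol less 2.4 kcal/mol makes -60.2 kcal/mol; at ωB97M-V/def2-TZVP the calculation gives -59.5 kcal/mol, 0.7 kcal/mol away, inside the margin.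

How often such an estimate holds was counted on some computed cases of the class; for further cases it may hold less often.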